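The bonds to be made and broken can be read from the labelled reaction `[BH3-:5][NH3+:7].COC/[N:6]=[CH:1]/c1ccccc1>>[BH2:5][NH2:7].COC[NH:6][CH2:1]c1ccccc1`. As drawn, from left to right, this step is a transfer of two hydrogens from an amine borane to an imine. Two bonds form, H7-N6 and H5-C1, and two break, H7-N7 and B5-H5. The amine borane `[BH3-:5][NH3+:7]` consists of boron B5 joined to nitrogen N7 by a single bond, drawn with a formal negative charge on B5 and a formal positive charge on N7. B5 carries three hydrogens, among them H5, and N7 carries three hydrogens, among them H7. The imine `COC/[N:6]=[CH:1]/c1ccccc1` has its double bond between C1 and N6. Carbon C1 bears one hydrogen and a phenyl ring, a six-membered carbon ring. Nitrogen N6 bears a methoxymethyl group, whose methylene carbon stands between N6 and the ether oxygen. H5 passes from B5 to C1, and H7 passes from N7 to N6. C1-N6 drops to a single bond. B5-N7 is drawn as a single bond on each side of the arrow. The methoxymethyl group and the phenyl ring carry no bond that changes. In the amine `COC[NH:6][CH2:1]c1ccccc1`, C1 now bears two hydrogens beside the phenyl ring and N6, and N6 bears the former H7 beside C1 and the methoxymethyl group; in `[BH2:5][NH2:7]`, B5 and N7 each bear two hydrogens and no formal charge. On geometries from B3LYP-D3(BJ)/def2-SVP throughout: electronic energies in the gas phase, with barriers from the separated molecules. From B3LYP/def2-SVP to B3LYP-D3(BJ)/def2-SVP this step's barrier goes from 13.1 kcal/mol to 5.9 kcal/mol: by -7.2 kcal/mol. Over 44 steps of the class, computed alike, that change has a median of -7.4 kcal/mol; its middle eight tenths run from -8.0 kcal/mol to -6.5 kcal/mol: this step lies inside that span. For a next step of this class computed alike: add the class's median to the barrier at B3LYP/def2-SVP and allow for 0.9 kcal/mol: so near the sum came to the barrier at B3LYP-D3(BJ)/def2-SVP in eight of ten or more of these steps. Held against this step: the sum, 5.7 kcal/mol, lies 0.2 kcal/mol from the barrier at B3LYP-D3(BJ)/def2-SVP, 5.9 kcal/mol: inside the allowance. With the geometries unchanged, a better level, ωB97M-V/def2-TZVP, gives this step a barrier of 13.1 kcal/mol.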